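The forecaster saw the structures of this step and which bonds change in it. It saw no number of the calculation. The step as drawn is `FC(F)(F)COC(=O)c1ccc(N2/C(SCC2=O)=C(/[C@:4](OC)([NH2+:8]CCC)[O-:3])C#N)cc1.c1[nH:9][c:10](ccc1)=[O:6]>>[OH:3][C@@:4](OC)([NH:8]CCC)/C(C#N)=C1\SCC(=O)N1c1ccc(C(OCC(F)(F)F)=O)cc1.c1[c:10]([OH:6])[n:9]ccc1`. The step is a proton relay through 2-pyridone which converts a zwitterionic tetrahedral adduct into the neutral one.

On the left stand the substrate and the pyridone. In the substrate, C4 carries O3, a methoxy group, N8 and an alkene carbon that bears a cyano group. O3 has a formal negative charge. N8 bears H8 and a propyl group and has a formal positive charge. The pyridone has H9 on N9 and O6 doubly bonded to C10. On the right, the former H9 is bonded to O3 and the former H8 to O6, and neither O3 nor N8 has a formal charge. Two bonds form, O3-H9 and H8-O6, and two break, N8-H8 and N9-H9.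

The forecaster reasoned that the charges separated on neighbouring O3 and N8 would be very unfavourable in the gas phase. It argued that neutralising them should release a lot of energy. It expected O3 to be a very strong base and to pull H9 almost without resistance. H8 should then move easily to O6, since the ammonium proton should be acidic. The forecaster pictured the zwitterion as a shallow minimum on a steep downhill surface, and it inferred its figure for the barrier from that picture. Because the step should be strongly exothermic, the transition state was expected to be early with respect to H8. N8-H8 should be stretched only moderately beyond its normal length. H8-O6 should remain a long contact, with the proton expected closer to nitrogen than to oxygen.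

Behind energies and structures stands a neural network potential named OrbMol v2. Gas-phase electronic energy is meant, measured from the minimum on the reactant side; at the reactant end the molecules lie together as a single complex.

How high does the barrier lie? The calculation arrives at a barrier that comes to 4.8 kcal/mol. The blind guess of 3.0 kcal/mol for the barrier lay 1.8 kcal/mol too low. The step as a whole carries a reaction energy of -3.5 kcal/mol from the first minimum to the last, where the products remain together as one complex. Just one starting arrangement and conformer of the partners was followed.

Now the geometries. The two nitrogen-hydrogen bonds appear as N8-H8 measuring 1.04 Å at the path's start and N9-H9 measuring 1.05 Å at the start of the path. The two oxygen-hydrogen bonds come out as O3-H9 measuring 0.99 Å at the path's product end and H8-O6 measuring 1.00 Å at the product end of the path. Between these two pictures lies the saddle point. Around H9 it has an N9-H9 length of 1.33 Å at the saddle and O3-H9 measuring 1.16 Å at the saddle point. GFN2-xTB gave the Wiberg bond orders. The same two contacts carry a bond order of 0.38 for N9-H9 at the saddle point and a bond order of 0.49 for O3-H9. The calculation also has a bond order of 1.37 for O6-C10 and a bond order of 0.82 for C4-N8. Around H8, a bond order of 0.65 for N8-H8 stands beside a bond order of 0.23 for H8-O6.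

The computed structure has N8-H8 at 1.12 Å in the transition structure. The forecast of 1.15 Å for N8-H8 turned out 0.03 Å too long. On the oxygen side of H8 the same structure has an H8-O6 distance of 1.43 Å in the transition structure. The guess of 1.42 Å for H8-O6 proved 0.01 Å too short. The potential imitates ωB97M-V with def2-TZVPD. To match DFT on similar steps, the energy of the saddle point was lowered by three tenths of a kcal/mol. Zero-point energy is left out of the electronic energies, while a hydrogen moves in this step.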